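How high is the barrier for `CO[C:8]([O:1][CH2:3][C:5](C(C)C)=[CH2:9])=[S:2]>>CO[C:8](=[O:1])[S:2][CH2:9][C:5](C(C)C)=[CH2:3]`, and what does its transition state look like?

The forecaster reasoned that trading a carbon-sulfur double bond for a carbon-oxygen double bond should leave the product considerably more stable than the reactant. The step drawn here, read from left to right, is a concerted [3,3] rearrangement of an O-allylic thiono compound to the S-allylic thiolo compound.

Let us take the drawing slowly. O1 links C3 to C8, and S2 stands double-bonded on C8, which also carries the methoxy group. C3 is joined to C5, and C5 bears the isopropyl group and a double bond to C9. In the same step, S2-C9 forms and O1-C3 breaks, while C8-O1 rises to a double bond and S2-C8 drops to a single bond. C3-C5 rises to a double bond as well, and C5-C9 drops to a single bond. At the saddle point the reacting atoms form a ring of six atoms, in the chair shape.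

The forecaster inferred an early transition state from that driving force, with O1-C3 only moderately stretched and S2-C9 still long. It reasoned that large, soft sulfur should begin bonding to C9 at a long distance, and that this should favour an early transition state. The forecaster expected the methoxy group on C8 to make S2 more nucleophilic and to lower the barrier somewhat. The forecaster judged that the isopropyl group on C5 should have a small effect on the barrier. The forecaster concluded with one number for the barrier and one length each for S2-C9 and O1-C3.

Now we can turn to the calculation, and energies need a convention: the level is ωB97M-V/def2-TZVP//B3LYP-D3(BJ)/def2-SVP in the gas phase and the energies are given in electronic energy, unless something else is named; a barrier is counted from the reactant at its lowest located minimum. The step as drawn comes with a reaction energy in electronic energy between the separate, relaxed molecules of the two sides at ωB97M-V/def2-TZVP//B3LYP-D3(BJ)/def2-SVP in the gas phase that comes to -15.3 kcal/mol.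

What does a surrounding medium do to the climb? Going from the gas phase to a conductor-like polarizable continuum model of toluene at B3LYP-D3(BJ)/def2-SVP, in electronic energy, lowers the barrier, counted from the reactant at its lowest located minimum, by 1.1 kcal/mol. Going from the gas phase to a conductor-like polarizable continuum model of acetonitrile at B3LYP-D3(BJ)/def2-SVP, in electronic energy, lowers the barrier, counted from the reactant at its lowest located minimum, by 2.2 kcal/mol.

Now for the climb itself, across the density functionals. With the saddle point and the minima on both sides kept as optimised at B3LYP-D3(BJ)/def2-SVP, the barrier in electronic energy above the reactant at its lowest located minimum in the gas phase comes to 26.0 kcal/mol at B3LYP-D3(BJ)/def2-SVP, 25.2 kcal/mol at B3LYP-D3(BJ)/6-31G(d), 29.1 kcal/mol at PBE0-D3(BJ)/def2-TZVP, 31.3 kcal/mol at ωB97X-D/6-311+G(d,p) and 32.4 kcal/mol at ωB97M-V/def2-TZVP. The blind forecast of 27.0 kcal/mol for the barrier in electronic energy above the reactant at its lowest located minimum at ωB97M-V/def2-TZVP//B3LYP-D3(BJ)/def2-SVP in the gas phase lies 5.4 kcal/mol under the calculated value.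

Next come the two bonds that are made and broken. The new bond ends as S2-C9 at 1.84 Å at the product end of the path, and the optimised saddle point has S2-C9 at 2.64 Å at the transition state. The forecast of 2.55 Å for S2-C9 is 0.09 Å shorter than the calculated value and counts as a hit. The breaking bond begins as O1-C3 at 1.45 Å at the reactant end of the path, and the saddle point has O1-C3 at 1.94 Å at the transition state. The forecast of 2.15 Å for O1-C3 is 0.21 Å longer than the calculated value.

That leaves the look of the transition state, and for this we need one more convention: the charges are IAO charges and the bond orders are of Wiberg's kind, in the IAO basis, at B3LYP-D3(BJ)/def2-SVP. The forming and breaking bonds show a bond order of 0.27 for S2-C9 at the transition state and a bond order of 0.39 for O1-C3. Around C8 the ring has a bond order of 1.43 for C8-O1 and a bond order of 1.34 for S2-C8. Around C5 it has a bond order of 1.34 for C3-C5 and a bond order of 1.55 for C5-C9. Oxygen carries -0.30 e on O1 at the reactant end of the path, and the saddle point has -0.41 e on O1 at the transition state. Sulfur carries -0.22 e on S2 at the reactant end of the path, and the saddle point has -0.22 e on S2 at the transition state.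

How far along is each bond? S2-C9 stands at 28% of its change in bond order, and O1-C3 stands at 57% of its change in bond order. O1-C3 is further along than S2-C9 at the transition state. Along the path the bonds change in one stage, with a synchronicity of 0.66 at the transition state. On average the two forming and breaking bonds stand at 42% of their change in bond order at the transition state. The blind forecast that the transition state would be early does not hold: the saddle point is central.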